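`c1ccc([N-:8][N+:9]#[CH:5])cc1.FC(F)(F)C[C:7]#[CH:2]`

Before the arrow, a phenyl group sits on N8, and a trifluoroethyl group, a methylene carbon carrying the trifluoromethyl group, sits on C7. The reaction as drawn is `c1ccc([N-:8][N+:9]#[CH:5])cc1.FC(F)(F)C[C:7]#[CH:2]>>FC(F)(F)C[c:7]1[cH:5][n:9][n:8](-c2ccccc2)[cH:2]1`. As drawn, from left to right, this step is a 1,3-dipolar cycloaddition of a nitrile imine to an alkyne.

The nitrile imine `[CH:5]#[N+:9][N-:8]c1ccccc1` is a chain of three reacting atoms: C5, N9 and N8. C5 carries one hydrogen and is joined to N9 by a triple bond. N9 bears the formal plus charge, and N8 bears the formal minus charge along with the phenyl group. The alkyne `[CH:2]#[C:7]CC(F)(F)F` has a triple bond between C7 and C2. C2 is the terminal carbon and carries one hydrogen, while C7 carries the methylene carbon of the trifluoroethyl group.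

The product `FC(F)(F)C[c:7]1[cH:5][n:9][n:8](-c2ccccc2)[cH:2]1` is one neutral molecule built around a pyrazole, a five-membered ring of three carbons and two nitrogens. Two bonds are new on this side: C5-C7 forms, and N8-C2 forms. No pair of atoms bonded on the left comes apart. C5-N9 and C7-C2, both triple bonds on the left, stand as ring bonds on the right, and the formal charges on N8 and N9 are gone. In the ring, C7 lies between the two hydrogen-bearing carbons C5 and C2, and N8 lies between C2 and N9.

All energies are electronic energies in the gas phase; the geometries come from B3LYP-D3(BJ)/def2-SVP and stay the same at both levels; a reaction energy is the difference between the separate, relaxed molecules of the two sides. At B3LYP-D3(BJ)/def2-SVP this step's reaction energy is -109.7 kcal/mol; at B3LYP-D3(BJ)/def2-TZVP it is -101.5 kcal/mol, a shift of +8.2 kcal/mol. Within the class, over 384 counted steps, the same change of level shifts the reaction energy by +8.7 kcal/mol in the median, by +7.9 kcal/mol to +10.2 kcal/mol in eight of ten; among those counted, this step lies inside that span. As to a further step of the class, add 8.7 kcal/mol to the value at B3LYP-D3(BJ)/def2-SVP, and the result estimates that step's reaction energy at B3LYP-D3(BJ)/def2-TZVP; 1.5 kcal/mol is the margin, that span's farthest reach from its median; the margin tells how well the one level can stand in for the other in this class, not how accurate either is. Applied to this step, the rule turns -109.7 kcal/mol into -101.0 kcal/mol (plus 8.7 kcal/mol), against -101.5 kcal/mol at B3LYP-D3(BJ)/def2-TZVP; the two values lie 0.5 kcal/mol apart, inside the margin.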